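The question: for the step `CC(=O)c1ccc(/[C:4](=[CH:5]/[C:8](C)=[O:1])[CH3:9])cc1>>CC(=O)c1ccc([C:4](/[CH:5]=[C:8](/C)[OH:1])=[CH2:9])cc1`, how high is the barrier at each level of theory when the geometries stay those of one optimisation?

H9-O1 has to form and H9-C9 has to break: H9 leaves the methyl carbon C9 and ends on the carbonyl oxygen O1. The chain between these two atoms changes its drawn bonds in the same step. C9-C4 rises to a double bond and C5-C8 rises to a double bond, while C4-C5 drops to a single bond and C8-O1 drops to a single bond. The benzene ring on C4, with its acetyl group, is drawn alike on both sides, and so is the methyl group on C8.

As drawn, from left to right, this step is a [1,5] sigmatropic shift of hydrogen from a methyl group, cis to the carbonyl group, to the oxygen of an enone or enal, giving a dienol.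

The saddle point and the minima on both sides were optimised at B3LYP-D3(BJ)/def2-SVP in gas phase, and every other level named here is a single point on those geometries. Two questions are open. What does going to each other level do to the barrier? And how high is the barrier at each of them?

Energies are given in electronic energy at B3LYP-D3(BJ)/def2-SVP in the gas phase, unless something else is named, and a barrier is counted from the reactant at its lowest located minimum.

The two levels that keep the basis set of the geometry's own level come first, one functional after the other, and the level with another basis set comes third. For the first of the three, in electronic energy in the gas phase, the change from B3LYP-D3(BJ)/def2-SVP to PBE0-D3(BJ)/def2-SVP//B3LYP-D3(BJ)/def2-SVP lowers the barrier, counted from the reactant at its lowest located minimum, by 1.7 kcal/mol. For the second, in electronic energy in the gas phase, the change from B3LYP-D3(BJ)/def2-SVP to ωB97X-D/def2-SVP//B3LYP-D3(BJ)/def2-SVP raises the barrier, counted from the reactant at its lowest located minimum, by 1.9 kcal/mol. For the third, in electronic energy in the gas phase, the change from B3LYP-D3(BJ)/def2-SVP to M06-2X/6-311+G(d,p)//B3LYP-D3(BJ)/def2-SVP raises the barrier, counted from the reactant at its lowest located minimum, by 2.4 kcal/mol.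

Now the barriers themselves, in the same order of levels. The calculation starts from a barrier of 26.4 kcal/mol above the reactant at its lowest located minimum, in electronic energy at B3LYP-D3(BJ)/def2-SVP in the gas phase. Next comes a barrier of 24.7 kcal/mol above the reactant at its lowest located minimum, in electronic energy at PBE0-D3(BJ)/def2-SVP//B3LYP-D3(BJ)/def2-SVP in the gas phase. Behind it stands a barrier of 28.3 kcal/mol above the reactant at its lowest located minimum, in electronic energy at ωB97X-D/def2-SVP//B3LYP-D3(BJ)/def2-SVP in the gas phase. The last of the four is a barrier of 28.8 kcal/mol above the reactant at its lowest located minimum, in electronic energy at M06-2X/6-311+G(d,p)//B3LYP-D3(BJ)/def2-SVP in the gas phase.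

One more question concerns the two ends of the path. The reactant has its carbonyl group at C8, and the product has a hydroxyl group at C8 and a methylene end at C9. How far apart do these two structures lie at each level? The computed answer begins with a reaction energy of 9.8 kcal/mol between the reactant and the product, each at its lowest located minimum, in electronic energy at B3LYP-D3(BJ)/def2-SVP in the gas phase. Next comes a reaction energy of 9.1 kcal/mol between the reactant and the product, each at its lowest located minimum, in electronic energy at PBE0-D3(BJ)/def2-SVP//B3LYP-D3(BJ)/def2-SVP in the gas phase. Behind it stands a reaction energy of 10.2 kcal/mol between the reactant and the product, each at its lowest located minimum, in electronic energy at ωB97X-D/def2-SVP//B3LYP-D3(BJ)/def2-SVP in the gas phase. The last of the four is a reaction energy of 7.3 kcal/mol between the reactant and the product, each at its lowest located minimum, in electronic energy at M06-2X/6-311+G(d,p)//B3LYP-D3(BJ)/def2-SVP in the gas phase.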